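The ring of atoms in which the bonds change is assembled from two molecules, and the reaction as drawn shows them with their labels: `[CH:1]#[N+:6][O-:9].C1C[C:8](=[O:4])C1>>C1C[C:8]2(C1)[O:9][N:6]=[CH:1][O:4]2`. As drawn, from left to right, this step is a 1,3-dipolar cycloaddition of a nitrile oxide to a carbonyl group.

Which atoms make up that ring? At the saddle point the reacting atoms form a ring of five atoms, running C1, N6, O9, C8, O4 and back to C1. Three of these atoms come from one molecule and two from the other.

What does the first molecule bring? It is the nitrile oxide `[CH:1]#[N+:6][O-:9]`, a chain of the three atoms C1, N6 and O9. C1 carries one hydrogen and no other group, and a triple bond joins it to N6. N6 bears a formal positive charge. O9, at the end of the chain, bears a formal negative charge and has no further substituent.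

What does the second molecule bring? It is the ketone cyclobutanone, `[O:4]=[C:8]1CCC1`. C8 is its carbonyl carbon and O4 its carbonyl oxygen, joined by a double bond. C8 stands in a four-membered ring and carries no hydrogen. Its two neighbours in that ring are methylene groups, and a third methylene group completes the ring.

Which bonds are new? Two bonds form in this step. C1-O4 forms, and O9-C8 forms, so each end of the chain is tied to one end of the carbonyl group: the carbon end of the chain goes to the oxygen, and the oxygen end of the chain goes to the carbon.

What happens to the multiple bonds? C1-N6 drops to a double bond. O4-C8 drops to a single bond. The formal charges on N6 and O9 are gone in the product as drawn.

What stands at the end of the step? The product is `[CH:1]1=[N:6][O:9][C:8]2(CCC2)[O:4]1`. C1 keeps its hydrogen and has N6 and O4 as neighbours. C8 carries O4 and O9 as well as its two methylene neighbours, so it is the one atom shared by the four-membered ring and the new ring.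

Where on the path between these two ends does the saddle point lie, and where does this step stand among its like?

Energies are electronic, at B3LYP-D3(BJ)/def2-SVP in the gas phase, counted from the complex of the two partners; how far a bond has come means the share made of its change in Wiberg bond order between the path's two ends. The step has a barrier of 21.0 kcal/mol and a reaction energy of -24.3 kcal/mol. The saddle point in numbers: C1-O4 1.91 Å (bond order 0.35) and O9-C8 2.19 Å (bond order 0.27). There the two forming bonds have come 30% of their way on the mean; in its class, 72 steps computed alike, the median is 30% and eight of ten lie between 27% and 31%: this step lies at that median. Cut in two at their median reaction energy, -27.9 kcal/mol, these steps stand so: the more downhill half has its saddle points at a median of 29%, the other half at 30%: within a point of each other: in this class the two halves do not part; this step is of the less downhill half. Its class beside two others computed alike, in the order of their median reaction energies; each gives that median and the median of how far the bonds have come at the saddle points: 231 steps of the kind a diimide reduction of an alkene: -71.4 kcal/mol, 21%; this step's own class, 72 steps: -27.9 kcal/mol, 30%; 36 steps of the kind a [2+2] cycloreversion of a beta-lactam to an alkene and an isocyanate: +13.8 kcal/mol, 66%. In this step's class the bonds have come within 3 points of the class's median in eight of ten or more of the steps: so much to allow for on a next step of the class.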